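What happens to the ring opening `CCC(=O)c1cccc(-[n:6]2[n:9][n:1][c:5](C)[n:3]2)c1>>CCC(=O)c1cccc([N-:6][N+:3]#[C:5]C)c1.[N:9]#[N:1]` when the propanoyl group on the benzene ring is exchanged for an isopropyl group, giving the reactant `Cc1nnn(-c2cccc(C(C)C)c2)n1`?

C5-N1 and N6-N9 have to break, and no new bond forms as drawn. With both gone, the five-membered ring of N6, N9, N1, C5 and N3 is open. N9 and N1 leave as dinitrogen, `[N:9]#[N:1]`, where N9-N1 is drawn as a triple bond. The remaining fragment is `C[C:5]#[N+:3][N-:6]c1cccc(C(=O)CC)c1`: N6 still holds the benzene ring and N3, with a negative formal charge on N6 and a positive one on N3, and C5-N3 is drawn as a triple bond. C5 carries its methyl group in both members.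

The one change lies elsewhere. The benzene ring carries N6 on one carbon and the varied group on a carbon meta to it. In the propanoyl member that group is attached through its carbonyl carbon, in the isopropyl member through a carbon with two methyl groups and one hydrogen. Neither group sits on an atom that gains or loses a bond, or on a neighbour of such an atom. The change stands at a distance, across part of the benzene ring from N6.

Three questions are open. How high is the barrier in each member? At the transition state, how long are the two breaking bonds, and what charge sits on the reacting atoms? Where does each member's step end?

The barrier comes up for answer now. Energies here follow one convention: barriers are counted from the minimum at the reactant end of the path; unless something else is named they are given in electronic energy, in the gas phase, at ωB97M-V/def2-TZVP//B3LYP-D3(BJ)/def2-SVP. Across the pair, from the propanoyl member to the isopropyl member the barrier in electronic energy above the minimum at the reactant end of the path at ωB97M-V/def2-TZVP//B3LYP-D3(BJ)/def2-SVP in the gas phase goes up by 1.5 kcal/mol, from 45.6 kcal/mol to 47.1 kcal/mol.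

Now the transition states. By bond order is meant the Wiberg bond order in the IAO basis, by charge the IAO charge, at B3LYP-D3(BJ)/def2-SVP. The benzene ring meets the reacting atoms at N6. The bond to ask about next is N6-N9, the one that N6 has to give up, and then C5-N1, which separates the dinitrogen unit from C5. Does either distance differ between propanoyl and isopropyl? Do the charges on C5, N6, N9 and N1 differ? The two members are about the same in the C5-N1 distance, the N6-N9 distance, the charge on C5, the charge on N6, the charge on N9 and the charge on N1, all at the transition state. As for the position of the saddle point on the path, the transition state is late in both members.

The remaining open question is where the path ends, at the two products of the drawn reaction. The reaction energy in electronic energy between the minima at the two ends of the path at ωB97M-V/def2-TZVP//B3LYP-D3(BJ)/def2-SVP in the gas phase for the isopropyl member, 20.8 kcal/mol, is higher than that for the propanoyl member, 18.4 kcal/mol.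

One pair of barriers remains, from the method that produced the optimised structures. In the calculation the propanoyl member has a barrier of 38.2 kcal/mol in electronic energy above the minimum at the reactant end of the path at B3LYP-D3(BJ)/def2-SVP in the gas phase for the propanoyl member, and the isopropyl member has a barrier of 39.6 kcal/mol in electronic energy above the minimum at the reactant end of the path at B3LYP-D3(BJ)/def2-SVP in the gas phase for the isopropyl member.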